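`CC(C)(C)[N:8]=[N+:3]=[N-:6].C[C:2]#[C:1]Br`

I have two bonds to make, N8-C2 and N6-C1, and the reaction as drawn is `CC(C)(C)[N:8]=[N+:3]=[N-:6].C[C:2]#[C:1]Br>>CC(C)(C)[n:8]1[n:3][n:6][c:1](Br)[c:2]1C`. N8 and N6 are the two ends of the azide chain, with N3 between them. C1 and C2 are the two carbons of the alkyne. C1 carries the bromine and C2 carries the methyl group. Join the ends and a ring of five atoms closes. That is the tert-butyl member.

Now the one change. The second member has `COc1cccc([N:8]=[N+:3]=[N-:6])c1` in place of `CC(C)(C)[N:8]=[N+:3]=[N-:6]`, with the same partner, `C[C:2]#[C:1]Br`. In the tert-butyl member N8 holds a carbon with three methyl groups. In the 3-methoxyphenyl member N8 holds a carbon of a six-membered ring, and the methoxy group stands meta to it. The group that varies therefore sits directly on a reacting atom. N8 gains a bond, N8-C2. N6 stands at the other end of the chain.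

I write down what is open. Does the barrier move when this group is swapped, and by how much? Which of the two new bonds has come further in each member? What happens to the charge on N8, and on N6?

I start with the barrier. Energies are given in electronic energy at ωB97M-V/def2-TZVP//B3LYP-D3(BJ)/def2-SVP in the gas phase, unless something else is named, and a barrier is counted from the separated molecules. In the calculation, from the tert-butyl member to the 3-methoxyphenyl member the barrier in electronic energy above the separated molecules at ωB97M-V/def2-TZVP//B3LYP-D3(BJ)/def2-SVP in the gas phase goes down by 1.4 kcal/mol, from 22.8 kcal/mol to 21.4 kcal/mol.

Now the two transition states, one at a time. Charges are IAO charges and bond orders are Wiberg bond orders in the IAO basis, at B3LYP-D3(BJ)/def2-SVP. The bond to ask about is N8-C2, with N6-C1 beside it. I take the one group: N6-C1 and N8-C2 are about equally far along at the transition state of the tert-butyl member. And the other: at the transition state of the 3-methoxyphenyl member, N6-C1 and N8-C2 are about equally far along. Side by side, the two members are about the same in the share of its change in bond order that N8-C2 has made, the share of its change in bond order that N6-C1 has made, the charge on C2 and the charge on C1, all at the transition state.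

Next, the nitrogen ends. At N8, which carries the group, the charge on N8 at the transition state of the 3-methoxyphenyl member, -0.19 e, is more positive than that at the transition state of the tert-butyl member, -0.23 e. At N6, across the chain, the charge on N6 at the transition state of the tert-butyl member, -0.16 e, is more negative than that at the transition state of the 3-methoxyphenyl member, -0.13 e.

Where on the path do these saddle points stand? The transition state is early in both members.

And where does the step end? Both members arrive at the closed ring, and the reaction energy in electronic energy between the separate, relaxed molecules of the two sides at ωB97M-V/def2-TZVP//B3LYP-D3(BJ)/def2-SVP in the gas phase for the tert-butyl member, -74.9 kcal/mol, and that for the 3-methoxyphenyl member, -74.7 kcal/mol, are about the same.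

One last look at the two barriers: the barrier in electronic energy above the separated molecules at B3LYP-D3(BJ)/def2-SVP in the gas phase for the 3-methoxyphenyl member, 16.1 kcal/mol, is lower than that for the tert-butyl member, 17.6 kcal/mol.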